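Start with the drawings. Both reactants, `O=C[C@H]1CC(=O)O1` and `O=C1C[C@H](c2ccc(Br)cc2)O1`, are four-membered rings with the ester group built into the ring. In `O=C[C@H:4]1[CH2:2][C:1](=O)[O:9]1` a formyl group sits on C4; in `O=[C:1]1[CH2:2][C@H:4](c2ccc(Br)cc2)[O:9]1` a 4-bromophenyl group sits on that same carbon. C4 also carries one hydrogen in both. Its neighbour C2 is a bare methylene, C1 holds the carbonyl oxygen, and O9 links C1 back to C4.

Now the reaction, the same in both: `O=C[C@H:4]1[CH2:2][C:1](=O)[O:9]1>>O=C[CH:4]=[CH2:2].O=[C:1]=[O:9]` and `O=[C:1]1[CH2:2][C@H:4](c2ccc(Br)cc2)[O:9]1>>O=[C:1]=[O:9].Brc1ccc([CH:4]=[CH2:2])cc1`. C2-C1 breaks and C4-O9 breaks. C2-C4 rises to a double bond, and O9-C1 rises to a double bond in the carbon dioxide that leaves. The one change in structure therefore stands directly on a reacting atom, on a carbon that gives up its bond to the ring oxygen. The group itself is attached through a carbonyl carbon in one member and through a ring carbon of the aryl group in the other.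

Questions for later me: how high is each barrier, how far has each breaking bond come at the transition state, how evenly do the two go, and where does the step end?

Conventions, for the record: what follows is electronic energy at ωB97M-V/def2-TZVP on geometries from B3LYP-D3(BJ)/def2-SVP in the gas phase wherever nothing else is named, with each barrier counted from the reactant at its lowest located minimum. With that fixed, the swap of the group on C4 comes first. From the 4-bromophenyl member to the formyl member the barrier in electronic energy above the reactant at its lowest located minimum at ωB97M-V/def2-TZVP//B3LYP-D3(BJ)/def2-SVP in the gas phase goes up by 5.8 kcal/mol, from 39.2 kcal/mol to 45.0 kcal/mol. One more pair of barriers belongs beside these: the barrier in electronic energy above the reactant at its lowest located minimum at B3LYP-D3(BJ)/def2-SVP in the gas phase for the formyl member, 38.9 kcal/mol, is higher than that for the 4-bromophenyl member, 32.0 kcal/mol.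

On to the two saddle points, each looked at bond by bond. Convention again: by bond order is meant the Wiberg bond order in the IAO basis, at B3LYP-D3(BJ)/def2-SVP. The group stands on C4. The bond to ask about next is C4-O9. How far has it come in each member? The share of its change in bond order that C4-O9 has made at the transition state of the formyl member, 76%, is smaller than that at the transition state of the 4-bromophenyl member, 82%. Then the other breaking bond, C2-C1, on the side of the ring away from the group. The share of its change in bond order that C2-C1 has made at the transition state of the formyl member, 44%, is larger than that at the transition state of the 4-bromophenyl member, 33%.

Next, each member on its own. C4-O9 is further along than C2-C1 at the transition state of the 4-bromophenyl member. For the other one, at the transition state of the formyl member, C2-C1 is less advanced than C4-O9.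

And the two breaking bonds averaged? The mean share of their change in bond order that the two breaking bonds have made at the transition state of the 4-bromophenyl member, 57%, and that at the transition state of the formyl member, 60%, are about the same. How evenly do they change? The synchronicity at the transition state of the 4-bromophenyl member, 0.57, is smaller than that at the transition state of the formyl member, 0.74. Where does each saddle point sit along the path? The transition state of the 4-bromophenyl member is central, while the transition state of the formyl member is late.

Last stop is the far end of the step, with the separated products. The reaction energy in electronic energy between the separate, relaxed molecules of the two sides at ωB97M-V/def2-TZVP//B3LYP-D3(BJ)/def2-SVP in the gas phase for the 4-bromophenyl member, -10.0 kcal/mol, is higher than that for the formyl member, -13.8 kcal/mol.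

Does the barrier go along with how far C2-C1 has come at the transition state?

In this pair the lower barrier in electronic energy above the reactant at its lowest located minimum at ωB97M-V/def2-TZVP//B3LYP-D3(BJ)/def2-SVP in the gas phase goes with the smaller share of its change in bond order that C2-C1 has made at the transition state.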